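`C[N+:7]([B-:2](F)(F)[CH2:1][CH:8]=[CH2:5])=[C:9](C)C`

The ring in which the bonds change has six atoms, B2, C1, C8, C5, C9 and N7, and it can be traced in the labelled reaction `C[N+:7]([B-:2](F)(F)[CH2:1][CH:8]=[CH2:5])=[C:9](C)C>>C[N:7]([B:2](F)F)[C:9](C)(C)[CH2:5][CH:8]=[CH2:1]`. In the reactant, B2 bears two fluorine atoms and a three-carbon chain through C1, with its double bond between C8 and C5, while N7 is double-bonded to C9, which carries two methyl groups. C5-C9 forms and C1-B2 breaks in the same step. C8-C1 rises to a double bond, and both C5-C8 and N7-C9 drop to single bonds.

The ethyl member, `CC[N+:7]([B-:2](F)(F)[CH2:1][CH:8]=[CH2:5])=[C:9](C)C`, differs from the methyl member in one group: an ethyl group stands on N7 in place of the methyl group. N7 is itself a ring atom and lies between C9, where the new bond forms, and B2, where the old bond breaks. The varied group thus sits next to both of these atoms and on neither of them. What does this one change do to the barrier, and does it reach the transition state at C5-C9, at C1-B2, or at both? Where does each step end?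

Unless something else is named, barriers are counted from the reactant at its lowest located minimum and given in electronic energy, in the gas phase, at ωB97M-V/def2-TZVP//B3LYP-D3(BJ)/def2-SVP. For the barrier itself, going from the methyl member to the ethyl member raises the barrier in electronic energy above the reactant at its lowest located minimum at ωB97M-V/def2-TZVP//B3LYP-D3(BJ)/def2-SVP in the gas phase by 2.3 kcal/mol, from 14.8 kcal/mol to 17.1 kcal/mol.

The transition state of each member comes next; in the calculation, the six ring atoms of each lie in a chair. C9 is a neighbour of N7, and the next bond to ask about is C5-C9: how far has it come at the saddle point? B2 is the other neighbour of N7: how far has C1-B2 come, and how evenly do the two bonds change? By bond order is meant the Wiberg bond order in the IAO basis, at B3LYP-D3(BJ)/def2-SVP. The two members are about the same in the mean share of their change in bond order that the two forming and breaking bonds have made, the share of its change in bond order that C5-C9 has made, the share of its change in bond order that C1-B2 has made and the synchronicity, all at the transition state. As for position on the path, the transition state is central in both members.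

The step ends at `[CH2:1]=[CH:8][CH2:5][C:9](C)(C)[N:7](C)[B:2](F)F` for the methyl member and at `[CH2:1]=[CH:8][CH2:5][C:9](C)(C)[N:7](CC)[B:2](F)F` for the ethyl member. In each product, C9 carries the three-carbon chain through C5, and B2 keeps its two fluorine atoms and N7. For the energy of the whole step, the reaction energy in electronic energy between the reactant and the product, each at its lowest located minimum at ωB97M-V/def2-TZVP//B3LYP-D3(BJ)/def2-SVP in the gas phase for the methyl member, -14.8 kcal/mol, is lower than that for the ethyl member, -13.6 kcal/mol. Finally, for the method that supplied the geometries, the barrier in electronic energy above the reactant at its lowest located minimum at B3LYP-D3(BJ)/def2-SVP in the gas phase for the methyl member, 11.4 kcal/mol, is lower than that for the ethyl member, 13.0 kcal/mol.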